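`O=[C:5]1[CH2:7][C:3](Cl)=[C:9](Cl)[CH2:2][O:4]1>>O=[C:5]=[O:4].Cl[C:3](=[CH2:7])[C:9](Cl)=[CH2:2]`

`CO[C:3]1=[C:9](Cl)[CH2:2][O:4][C:5](=O)[CH2:7]1>>CO[C:3]([C:9](Cl)=[CH2:2])=[CH2:7].O=[C:5]=[O:4]`

One class holds both reactions shown: taken from left to right as drawn, either one is a retro-hetero-Diels-Alder loss of carbon dioxide from a 3,6-dihydro-2-pyranone to a diene.

The single change between the two structures lies on C3: the chloro member has a chlorine atom there, the methoxy member a methoxy group bound through its oxygen. On the left-hand side of each reaction stands one molecule, a six-membered ring of C5, C7, C3, C9, C2 and O4, in which C5 is the carbonyl carbon of a cyclic ester and C3 and C9 are joined by a double bond. On the right-hand side stand two molecules: carbon dioxide, made up of C5, O4 and the carbonyl oxygen, and an open-chain diene with the carbon sequence C7, C3, C9, C2. In both members C7-C5 and C2-O4 break. C7-C3, C9-C2 and O4-C5 each rise to a double bond, and C3-C9 drops to a single bond. On the left-hand side the changed group sits on C3, an atom whose bonds to C7 and C9 change order, and next to C7, which is bonded to C5 there. On the right-hand side it sits on C3 as an inner atom of the diene, beside the methylene end C7.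

Reaction energies are ranked with their signs, the more negative being the lower, and not ranked at 1.0 kcal/mol or less apart; the four numbers rest on the structures optimised at B3LYP-D3(BJ)/def2-SVP, on which the harmonic frequencies are computed at the same level; either member's reaction energy is a difference between the separate, relaxed molecules of the two sides: right-hand side less left-hand side; the level B3LYP-D3(BJ)/def2-SVP and the gas phase are common to the four reaction energies; the conditions behind a free energy are an ideal gas at 1 atm for each molecule, and 298.15 K; where one molecule becomes two, vibration is traded for the free motion of a further molecule, and the entropy so gained puts the reaction energy in free energy below the electronic one. For the reaction energy in electronic energy the calculation returns 1.4 kcal/mol for the chloro member and -1.4 kcal/mol for the methoxy member: the methoxy member is lower in reaction energy by 2.8 kcal/mol. In free energy the reaction energy of the chloro member is -12.2 kcal/mol and that of the methoxy member -15.6 kcal/mol: the methoxy member is lower in reaction energy by 3.4 kcal/mol. The difference, the methoxy member's reaction energy less the chloro member's, is what a formal exchange would cost or give: the methoxy member's reaction forwards together with the chloro member's backwards. On going from electronic energy to free energy the reaction energy of the chloro member shifts by -13.6 kcal/mol, the one of the methoxy member by -14.2 kcal/mol; the difference between the two changes by 0.6 kcal/mol, from -2.8 kcal/mol to -3.4 kcal/mol. In this class, where 300 pairs of 247 reactions are counted, by size, reaction energies shift by 14.4 kcal/mol in the median and differences change by 0.5 kcal/mol; eight in ten differences change by no more than 1.2 kcal/mol; of 215 pairs with a lower member in electronic energy, that member is still the lower in free energy in 176, the other one in 1, and the call is too close in 38; that count includes this pair. On a further pair from this class, the difference in free energy can be put equal to the one in electronic energy, a rule that is off by 1.2 kcal/mol or less eight times out of ten; the ranking is kept in 176 of 215 ranked pairs; the 0.5 kcal/mol of a difference compares with 14.4 kcal/mol for a reaction energy on its own: at least double; whether the harmonic treatment is right in itself, these counts do not say. In this pair the difference changes by 0.6 kcal/mol, within the rule's 1.2 kcal/mol; the methoxy member stays the lower member, in electronic energy and in free energy.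

How often such an estimate holds was counted on some computed cases of the class; for further cases it may hold less often.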